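The bonds to be made and broken in this case carry their atom labels in the reaction `CC[NH:1][CH2:8][CH2:3]O.[NH:7]=[CH2:2]>>CC[N:1]=[CH2:8].O[CH2:3][CH2:2][NH2:7]`. A carbon-carbon bond forms, a hydrogen-nitrogen bond forms, a carbon-carbon bond breaks, a hydrogen-nitrogen bond breaks, a carbon-nitrogen single bond becomes a double bond and a carbon-nitrogen double bond becomes a single bond: this step and the other members of its class, steps that start from two molecules, taken from a public data set and computed anew, share this pattern of bonds. For the class it counts which bonds change and which of them share an atom, nothing else in the molecules; no member has more than 10 non-hydrogen atoms. C3-C2 and N7-H1 are the two bonds to be made, C3-C8 and H1-N1 the two to be broken. The amino alcohol `CC[NH:1][CH2:8][CH2:3]O` has a secondary amine nitrogen, N1, that bears an ethyl group, the hydrogen H1 and the methylene carbon C8. C8 is bonded to another methylene carbon, C3, and C3 carries the hydroxyl group. The partner `[CH2:2]=[NH:7]` is methanimine: its methylene carbon C2 is double-bonded to N7, which bears one hydrogen of its own. At the saddle point the reacting atoms C3, C2, N7, H1, N1 and C8 form a ring of six atoms. C8-N1 rises to a double bond in the imine `[CH2:8]=[N:1]CC`, where C8 is a methylene end and N1 bears the ethyl group. C2-N7 drops to a single bond in ethanolamine, `[NH2:7][CH2:2][CH2:3]O`, where the new C3-C2 bond links the hydroxyl-bearing carbon C3 to C2 and N7 now bears the former H1 as part of an amino group. In this class two molecules meet at the saddle point; level, geometries and harmonic frequencies: B3LYP-D3(BJ)/def2-SVP, gas phase; both barriers count from the separated molecules. A barrier with zero-point energy is the electronic barrier plus the change in the energy that vibrations retain at absolute zero. For this step the calculation gives 65.5 kcal/mol in electronic energy and 62.8 kcal/mol with zero-point energy: its correction is -2.7 kcal/mol. -1.6 kcal/mol is the median correction over 91 of the class's steps, and -3.0 kcal/mol to -0.1 kcal/mol holds four in five of them; the step told here lies inside that range. A margin of 1.5 kcal/mol around the electronic barrier less 1.6 kcal/mol took in at least four in five of these steps: keep it for a further step. 65.5 kcal/mol less 1.6 kcal/mol leaves 63.9 kcal/mol; computed: 62.8 kcal/mol; the gap, 1.1 kcal/mol, lies inside the margin. B3LYP-D3(BJ)/def2-SVP puts this step's electronic barrier too low: on the same geometries ωB97M-V/def2-TZVP gives 77.8 kcal/mol.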